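The forecaster could see the two drawn structures, the bonds that change, and the method to be used; it saw no geometry of the saddle point and no energy. The reactant is `[H]/N=C/[C:6]1([CH2:7][OH:5])C[CH:1]1O`. It has a three-membered carbon ring in which C6 bears both the imine side chain and the hydroxymethyl group made of C7 and O5, while the neighbouring ring carbon C1 bears a hydroxyl group of its own. The product is `[H]/N=C/[C:6](C[CH:1](O)[OH:5])=[CH2:7]`. To get there, C1-C6 breaks and the small ring opens, C7-O5 breaks, and C1-O5 forms. C6-C7 rises to a double bond, and C1 ends up with two hydroxyl groups. The reacting atoms C1, C6, C7 and O5 close a ring of four atoms at the transition state.

The forecaster pictured a hydroxyl group wandering from one carbon to another while the ring opens. It reasoned that positive charge would build up on C7 and on C1, with the oxygen carrying negative charge in flight. The forecaster thought that the imine and the ring would help C7 to let the oxygen go, and that the hydroxyl group already on C1 would help that carbon to receive it. It reasoned that the opening of the ring and the new conjugated system would make the step release energy. The forecaster judged the migration geometrically awkward all the same, since no outside helper and no solvent would support the separated charges, so a high barrier was expected. The ring bond should be stretched yet partly intact at the saddle point, and the bond of the leaving oxygen was expected to be stretched to about the same degree. Weighing the energy released against the cost of the move, the forecaster concluded that the transition state would lie in the middle of the path.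

Now to the optimised saddle point, which has a single imaginary frequency of 436i cm-1. The ring bond starts with C1-C6 at 1.54 Å at the reactant end of the path, and the saddle point has C1-C6 at 2.39 Å at the transition state. The forecast of 2.10 Å for C1-C6 is 0.29 Å shorter than the calculated value. The bond to the leaving oxygen begins with C7-O5 at 1.42 Å at the reactant end of the path, and the calculation finds C7-O5 at 1.58 Å at the transition state. On this length, the forecast of 2.05 Å for C7-O5 is 0.47 Å longer than the calculated value. The new bond to oxygen shows up as C1-O5 at 2.05 Å.

How far has each bond come? Here charges are IAO charges and bond orders are Wiberg bond orders in the IAO basis, at B3LYP-D3(BJ)/def2-SVP. By that count C1-C6 stands at 88% of its change in bond order at the transition state, and C7-O5 stands at 26% of its change in bond order. For the new bond, C1-O5 stands at 37% of its change in bond order. Over all of them, the three forming and breaking bonds have made 50% of their change in bond order on average. As to where the saddle point lies on the path, the blind forecast that the transition state would be central holds: this is a central transition state.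

The energies remain, and a word on how they are counted: unless something else is named, an energy here is an electronic energy at ωB97M-V/def2-TZVP on geometries from B3LYP-D3(BJ)/def2-SVP in the gas phase, and a barrier is counted from the minimum at the reactant end of the path. The two ends of the path are linked by a reaction energy in electronic energy between the minima at the two ends of the path at ωB97M-V/def2-TZVP//B3LYP-D3(BJ)/def2-SVP in the gas phase that comes to -19.5 kcal/mol. The climb to the saddle point comes out as a 50.8 kcal/mol barrier in electronic energy above the minimum at the reactant end of the path at ωB97M-V/def2-TZVP//B3LYP-D3(BJ)/def2-SVP in the gas phase. For that height, the blind forecast of 47.0 kcal/mol for the barrier in electronic energy above the minimum at the reactant end of the path at ωB97M-V/def2-TZVP//B3LYP-D3(BJ)/def2-SVP in the gas phase lies 3.8 kcal/mol under the calculated value.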